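The alkyne `C[C:3]#[CH:4]` carries a methyl group on C3 and a hydrogen on C4, the terminal carbon. The boron reagent `Cl[B:6](Cl)[Cl:2]` holds three chlorines on B6, and one of them bears the label Cl2. The step as drawn is `C[C:3]#[CH:4].Cl[B:6](Cl)[Cl:2]>>C/[C:3](=[CH:4]/[B:6](Cl)Cl)[Cl:2]`. As drawn, from left to right, this step is a haloboration of an alkyne, boron and the halogen adding to one side over four centres. Reading the two sides against each other, two bonds form, C4-B6 and C3-Cl2, and one breaks, B6-Cl2. The reacting atoms are therefore C3, C4, B6 and Cl2. The C4-C3 bond is triple on the left and double on the right. In the product, C3 holds the methyl group and Cl2, while C4 holds its hydrogen and B6 with the two remaining chlorines.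

How high is the saddle point between these two sides, and what reaction energy separates them? The saddle point and the minima on both sides were optimised at B3LYP-D3(BJ)/def2-SVP, and each further level here is a single point on those geometries. What does each level give for the barrier and the reaction energy, and how large is the shift against the geometry's own level?

The level is B3LYP-D3(BJ)/def2-SVP in the gas phase and the energies are given in electronic energy, unless something else is named; a barrier is counted from the separated molecules. For the saddle point, the calculation finds a barrier of 9.3 kcal/mol in electronic energy above the separated molecules at B3LYP-D3(BJ)/def2-SVP in the gas phase. The two sides of the step are linked by a reaction energy in electronic energy between the separate, relaxed molecules of the two sides at B3LYP-D3(BJ)/def2-SVP in the gas phase that comes to -22.7 kcal/mol.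

The first single point is M06-2X/6-31G(d). Its result for the saddle point is a barrier of 11.4 kcal/mol in electronic energy above the separated molecules at M06-2X/6-31G(d)//B3LYP-D3(BJ)/def2-SVP in the gas phase. For the two sides it has a reaction energy in electronic energy between the separate, relaxed molecules of the two sides at M06-2X/6-31G(d)//B3LYP-D3(BJ)/def2-SVP in the gas phase that comes to -22.5 kcal/mol. In electronic energy in the gas phase, the change from B3LYP-D3(BJ)/def2-SVP to M06-2X/6-31G(d)//B3LYP-D3(BJ)/def2-SVP raises the barrier, counted from the separated molecules, by 2.1 kcal/mol.

The second single point is ωB97X-D/def2-TZVP. The saddle point now stands at a barrier of 14.7 kcal/mol in electronic energy above the separated molecules at ωB97X-D/def2-TZVP//B3LYP-D3(BJ)/def2-SVP in the gas phase. The two sides are linked by a reaction energy in electronic energy between the separate, relaxed molecules of the two sides at ωB97X-D/def2-TZVP//B3LYP-D3(BJ)/def2-SVP in the gas phase that comes to -19.9 kcal/mol. In electronic energy in the gas phase, the change from B3LYP-D3(BJ)/def2-SVP to ωB97X-D/def2-TZVP//B3LYP-D3(BJ)/def2-SVP raises the barrier, counted from the separated molecules, by 5.4 kcal/mol.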